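In this case the forecaster had the drawn structures, the bonds that change, the level, the medium and the question before it. It had no energy, no distance and no other number from the calculation. The reaction as drawn is `N/[N:5]=[CH:8]/[CH:3]=O>>N[NH:5][CH:8]=[C:3]=O`. In the reactant H3 is bonded to C3, which also carries the oxygen, and in the product the former H3 is bonded to N5, which keeps its amino group. So C3-H3 breaks and N5-H3 forms in the same step. Along with this, C3-C8 rises to a double bond and C8-N5 drops to a single bond. The reacting atoms C3, C8, N5 and H3 form a ring of four atoms at the transition state.

The forecaster reasoned that a ring of this size would force very acute angles at the hydrogen. It expected poor overlap between the breaking bond and the forming bond, and it judged the migration intrinsically expensive for that reason. The forecaster argued that the groups present would do little to help. It reasoned that the product ketene would give up the conjugation of the reactant and that the step should be clearly endothermic. It inferred that the transition state should lie toward the product, with C3-H3 well stretched and N5-H3 already rather short. The forecaster concluded that the barrier would be typical of four-centre hydrogen migrations and that the transition state would be late. It guessed a value for the barrier and a value for each of these two distances.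

Now the calculation, and the energy of the step. What follows is electronic energy at M06-2X/def2-TZVP on geometries from B3LYP-D3(BJ)/def2-SVP in the gas phase wherever nothing else is named, with each barrier counted from the minimum at the reactant end of the path. With the saddle point and the minima on both sides kept as optimised at B3LYP-D3(BJ)/def2-SVP, the barrier in electronic energy above the minimum at the reactant end of the path in the gas phase comes to 71.0 kcal/mol at B3LYP-D3(BJ)/def2-SVP, 74.7 kcal/mol at ωB97M-V/def2-TZVP and 75.9 kcal/mol at M06-2X/def2-TZVP. The blind forecast of 62.0 kcal/mol for the barrier in electronic energy above the minimum at the reactant end of the path at M06-2X/def2-TZVP//B3LYP-D3(BJ)/def2-SVP in the gas phase lies 13.9 kcal/mol under the calculated value. For the step as a whole, the computed result is a reaction energy in electronic energy between the minima at the two ends of the path at M06-2X/def2-TZVP//B3LYP-D3(BJ)/def2-SVP in the gas phase that comes to 20.3 kcal/mol.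

The saddle point itself has a single imaginary frequency of 1715i cm-1, and along the path the bonds change in one stage. N5-H3 makes up 54% of the stretching of the two forming and breaking bonds in the imaginary mode, and C3-H3 makes up 46% of the stretching of the two forming and breaking bonds in the imaginary mode. For the bond that breaks, the optimised structures have a C3-H3 distance of 1.12 Å at the reactant end of the path and a C3-H3 distance of 1.52 Å at the transition state. The forecast of 1.50 Å for C3-H3 is 0.02 Å shorter than the calculated value and counts as a hit. For the bond that forms, the same structures have an N5-H3 distance of 1.02 Å at the product end of the path and an N5-H3 distance of 1.39 Å at the transition state. The forecast of 1.30 Å for N5-H3 is 0.09 Å shorter than the calculated value and counts as a hit.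

The electronic description comes next. By bond order is meant the Wiberg bond order in the IAO basis, by charge the IAO charge, at B3LYP-D3(BJ)/def2-SVP. The migrating atom appears as H3 with a charge of 0.09 e at the reactant end of the path and as H3 with a charge of 0.09 e at the transition state. The receiving nitrogen appears as N5 with a charge of -0.11 e at the reactant end of the path and as N5 with a charge of -0.11 e at the transition state. The saddle point carries a bond order of 0.46 for N5-H3 and a bond order of 0.35 for C3-H3. The heavy-atom frame of the ring has a bond order of 1.46 for C3-C8 and a bond order of 1.19 for C8-N5. N5-H3 stands at 51% of its change in bond order, and C3-H3 stands at 61% of its change in bond order. The two forming and breaking bonds have made 56% of their change in bond order on average, with a synchronicity of 0.91 at the transition state. The blind forecast that the transition state would be late does not hold: the transition state is central.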